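The question is which bonds change in the step `N#Cc1ccc(-c2ccc[c:1]([N:5]=[N+:2]=[N-:3])[n:6]2)cc1>>N#Cc1ccc(-c2ccc[c:1]3[n:5][n:2][n:3][n:6]23)cc1` and how high its barrier comes out.

The answer starts from the nitrogen-containing six-membered ring of `N#Cc1ccc(-c2ccc[c:1]([N:5]=[N+:2]=[N-:3])[n:6]2)cc1`. C1 is a ring carbon and carries the azide group, attached through N5. N6 is the ring nitrogen and sits directly next to C1. On the other side of N6, the neighbouring ring carbon carries a phenyl ring, and that phenyl ring bears a cyano group opposite its bond to the nitrogen-containing ring. The azide chain runs from N5 through N2 to the open end at N3, with a formal positive charge on N2 and a formal negative charge on N3. N6 bears no substituent. Counting along the atoms from N6 through C1, N5 and N2 leads to N3, so a single new bond between the two ends of this stretch closes a ring. The phenyl ring and the cyano group stand outside the stretch.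

That closure gives `N#Cc1ccc(-c2ccc[c:1]3[n:5][n:2][n:3][n:6]23)cc1`. Its new five-membered ring holds one carbon and four nitrogens, and it shares C1 and N6 with the nitrogen-containing six-membered ring. N6-N3 forms. C1-N5, drawn single in the azide, gains double-bond character. No bond breaks and no atom leaves, so both sides have the same formula, and all three azide nitrogens stay in the molecule. The formal charges of the azide chain are absent from the product as drawn. What remains is the height of the barrier on the way from the open chain to the closed ring.

No structure was relaxed in a solvent: each number there rests on single points at the gas-phase geometries and is set against the gas phase; energies are electronic, at B3LYP-D3(BJ)/def2-SVP, the barrier counted from the minimum at the reactant end of the path; 0.5 kcal/mol or less counts as about the same. The calculation gives this ring closure a barrier of 21.3 kcal/mol in the gas phase. Acetonitrile lowers the barrier by 1.4 kcal/mol in the conductor-like model and lowers it by 2.3 kcal/mol in SMD. Toluene lowers the barrier by 0.7 kcal/mol in the conductor-like model and lowers it by 1.3 kcal/mol in SMD. In the conductor-like model the barrier comes out 0.7 kcal/mol lower in acetonitrile than in toluene. The charges are IAO charges. As drawn, the labelled atoms are C1 and N6 of the six-membered ring and N5, N2 and N3 of the azide chain, and the bonds that change at them are N6-N3, which forms, C1-N5, which gains double-bond character, N5-N2, which loses double-bond character, and N2-N3. The labelled atoms bear 0.38 e less charge, whatever its sign, at the transition state than at the reactant end of the path. Take 100 steps computed alike whose labelled atoms bear over 0.10 e less charge, signs aside, at the transition state: acetonitrile in the conductor-like model lowers the barrier in 31 of them, leaves it about the same in 35 and raises it in 34; this step is among the 31 with the lower barrier; in SMD acetonitrile lowers this step's barrier.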